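We have this on the board: `CCC[CH2:8][OH:5].Clc1ccc([N:1]=[CH2:6])cc1>>CCC[CH:8]=[O:5].Clc1ccc([NH:1][CH3:6])cc1`.

The forecaster thought of two hydrogens moving in one coupled event: H8 from C8 over to C6, and H5 from O5 over to N1. The step drawn here, read from left to right, is an uncatalysed transfer of two hydrogens from an alcohol to an imine. Partner A is `CCC[CH2:8][OH:5]`, which bears H5, O5, H8 and C8, and partner B is `[CH2:6]=[N:1]c1ccc(Cl)cc1`, which bears N1 and C6.

Let us read the drawing before going on. C8 carries O5 and H8, O5 carries H5, and C6 is double-bonded to N1, which stands on a benzene ring with a chlorine para to it. Two bonds must break, H8-C8 and O5-H5, and two must form, H8-C6 and H5-N1. Between the heavy atoms, C8-O5 rises to a double bond and C6-N1 drops to a single bond.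

Back to the forecaster. The forecaster pictured C8, H8, C6, N1, H5 and O5 as one closed ring of partial bonds. It reasoned that the two transfers would be coupled around that ring. As C8-O5 gained double-bond character, O5 should give up H5 to N1, and N1 should grow more basic as C6 took up H8. With nothing to catalyse the step, the forecaster reasoned that the whole reorganisation would have to pass through that one ring, and it expected the barrier to reflect that. It reasoned that the para chlorine would make the imine a slightly better acceptor of H8 and N1 a weaker base, and it judged that the two effects would partly cancel.

For the shape of the path, the forecaster reasoned that reducing the carbon-nitrogen double bond should release more energy than oxidising the alcohol would cost. It concluded that the transition state should stand near the middle of the path. The forecaster expected H8-C6 to be stretched at that point. For the proton, it reasoned that O5 would turn acidic once H8 had begun to leave, so it expected O5-H5 to be only moderately elongated.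

Now we turn to the calculation, and we start with the separated partners and their frontier orbitals. The gap from the HOMO of partner A to the LUMO of partner B at B3LYP-D3(BJ)/def2-SVP, 5.7 eV, is smaller than the gap from the HOMO of partner B to the LUMO of partner A at B3LYP-D3(BJ)/def2-SVP, 7.6 eV. The path itself comes next. The path has a single stage, and its saddle point has a single imaginary frequency of 1247i cm-1.

We need an energy scale before we can ask about heights. Unless something else is named, an energy here is an electronic energy at ωB97M-V/def2-TZVP on geometries from B3LYP-D3(BJ)/def2-SVP in the gas phase and a barrier is counted from the separated molecules. The overall balance is a -12.4 kcal/mol reaction energy at ωB97M-V/def2-TZVP//B3LYP-D3(BJ)/def2-SVP in the gas phase, in electronic energy, between the separate, relaxed molecules of the two sides. For the climb itself, one set of structures, the saddle point and the minima on both sides as optimised at B3LYP-D3(BJ)/def2-SVP, gives a barrier in electronic energy above the separated molecules in the gas phase of 15.5 kcal/mol at B3LYP-D3(BJ)/def2-SVP, 18.0 kcal/mol at B3LYP-D3(BJ)/6-31G(d), 26.9 kcal/mol at M06-2X/6-311+G(d,p), 27.2 kcal/mol at M06-2X/def2-TZVP and 27.1 kcal/mol at ωB97M-V/def2-TZVP. The blind forecast of 32.0 kcal/mol for the barrier in electronic energy above the separated molecules at ωB97M-V/def2-TZVP//B3LYP-D3(BJ)/def2-SVP in the gas phase proved 4.9 kcal/mol too high.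

A continuum around the molecules is the next question on the board. The barrier, counted from the separated molecules, rises by 2.0 kcal/mol on the way from the gas phase into a conductor-like polarizable continuum model of acetonitrile, at B3LYP-D3(BJ)/def2-SVP, in electronic energy. The barrier, counted from the separated molecules, moves by 0.7 kcal/mol on the way from the gas phase into the SMD (solvation model based on density) continuum model of toluene, at B3LYP-D3(BJ)/def2-SVP, in electronic energy: the two values count as about the same.

Now the saddle point itself, beginning at C6. The optimised structure has H8-C6 measuring 1.51 Å at the transition state. The forecast of 1.45 Å for H8-C6 proved 0.06 Å too short, which counts as a hit. The path closes with H8-C6 measuring 1.11 Å at the product end of the path.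

The oxygen is our next stop. The path opens with O5-H5 measuring 0.98 Å at the reactant end of the path, and the saddle point has O5-H5 measuring 1.30 Å at the transition state. The forecast of 1.10 Å for O5-H5 proved 0.20 Å too short.

Two bonds are still open on the board. The saddle point has H8-C8 measuring 1.27 Å and H5-N1 measuring 1.18 Å. The ends of the path carry H8-C8 measuring 1.11 Å at the reactant end of the path and H5-N1 measuring 1.02 Å at the product end of the path.

We can also watch the motion at the saddle point. Of the stretching of the four forming and breaking bonds in the imaginary mode, O5-H5 makes up 36%, and of the stretching of the four forming and breaking bonds in the imaginary mode, H5-N1 makes up 25%.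

Lengths are one ruler, and bond orders are another. Bond orders are Wiberg bond orders in the IAO basis and charges are IAO charges, at B3LYP-D3(BJ)/def2-SVP. On the carbon and oxygen that give up their hydrogens, the bond order of O5-H5 at the transition state, 0.34, is smaller than that of H8-C8, 0.59. On the imine side, the bond order of H5-N1 at the transition state, 0.55, is larger than that of H8-C6, 0.34. The heavy-atom framework has C8-O5 with a bond order of 1.26 at the transition state and C6-N1 with a bond order of 1.42.

How far has each bond come? H8-C6 stands at 36% of its change in bond order, and H8-C8 stands at 38% of its change in bond order. H5-N1 stands at 59% of its change in bond order, and O5-H5 stands at 59% of its change in bond order. Pairing them up on the board, at the transition state, O5-H5 and H5-N1 are about equally far along, and at the transition state, H8-C8 and H8-C6 are about equally far along.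

Now the look of the saddle point as a whole. The four forming and breaking bonds have made 48% of their change in bond order on average at the transition state. The blind forecast that the transition state would be central holds: the transition state is central.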